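`C=[C:3]=[CH2:4].N[CH2:2][CH2:7]O`

Question: what does the step between allene and ethanolamine do to each molecule, and what barrier does it have?

An amino group sits on C2 and a hydroxyl group on C7 of ethanolamine, and in allene the central carbon C3 carries one double bond to the methylene end C4 and a second double bond to an unlabelled methylene end: `C=[C:3]=[CH2:4].N[CH2:2][CH2:7]O>>C=[CH:3][CH3:4].N/[CH:2]=[CH:7]\O`. The steps of its class are taken from two public data sets and computed anew: those in which the same pattern of bonds between the same elements forms, breaks and changes in order.

Ethanolamine is a saturated chain of two carbons joined by a single bond. C2 bears the amino group, H2 and one further hydrogen; C7 bears the hydroxyl group, H7 and one further hydrogen. Allene is a chain of three carbons with no substituent; C3 bears no hydrogen and C4 bears two. Ethanolamine gives up H7 and H2, and allene takes up both: H7 passes from C7 to C4, and H2 passes from C2 to C3. Two bonds break, H7-C7 and H2-C2. Two bonds form, C4-H7 and C3-H2. No bond to nitrogen or oxygen is among those that change. At the saddle point the reacting atoms C3, C4, H7, C7, C2 and H2 form a ring of six atoms. C4-C3 drops to a single bond, which leaves propene, with a methyl group at C4, a new hydrogen on C3 and its one double bond running from C3 to the unlabelled end. C7-C2 rises to a double bond, and the second product is an alkene with the amino group on C2 and the hydroxyl group on C7, drawn cis.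

Electronic energies in the gas phase, barriers from the separated molecules; both levels on geometries from B3LYP-D3(BJ)/def2-SVP. The barrier of this step: 51.1 kcal/mol at M06-2X/def2-TZVP; 50.8 kcal/mol at ωB97M-V/def2-TZVP; the move, -0.3 kcal/mol. Its class, 71 steps computed alike, has a median of +0.4 kcal/mol for that change, with eight of ten from -0.2 kcal/mol to +1.1 kcal/mol: this step lies under the lower end of that span. A small median move, +0.4 kcal/mol: what counts on a next step of this class computed alike is the allowance, 0.7 kcal/mol around the barrier at M06-2X/def2-TZVP with the median added: it held in eight of ten or more of these steps. For this step the sum is 51.5 kcal/mol and the barrier at ωB97M-V/def2-TZVP 50.8 kcal/mol: 0.7 kcal/mol apart, within the allowance; that allowance is the span's longer side: a step can lie beyond the nearer end of the span and within the allowance; without the median added the miss is 0.3 kcal/mol; this step is one of the 71 steps counted.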